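Methyl member: `Brc1ccc([C:3]([CH:2]=[C:10]=[O:9])=[O:4])cc1.C[C:6]#[CH:5]>>C[c:6]1[o:4][c:3](-c2ccc(Br)cc2)[cH:2][c:10](=[O:9])[cH:5]1`. Methoxy member: `Brc1ccc([C:3]([CH:2]=[C:10]=[O:9])=[O:4])cc1.CO[C:6]#[CH:5]>>CO[c:6]1[o:4][c:3](-c2ccc(Br)cc2)[cH:2][c:10](=[O:9])[cH:5]1`. As drawn, from left to right, either reaction is a [4+2] cycloaddition of an alpha-oxoketene with an alkyne to a 4H-pyran-4-one.

One thing differs between the two drawings: the group on C6 of the alkyne, a methyl group in the methyl member, attached through its carbon, and a methoxy group in the methoxy member, attached through its oxygen. The rest of the alkyne is shared: C6 is triple-bonded to C5, and C5 is the end carbon, carrying a hydrogen. The other partner is one and the same molecule in both reactions. Its ketone carbon C3 holds a bromophenyl ring, with the bromine para to C3, and O4 is the carbonyl oxygen. C3 is also joined to C2, which carries a hydrogen and is double-bonded to the ketene carbon C10, and C10 is double-bonded to O9.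

Two bonds form in both members: O4-C6 and C10-C5. Nothing in the drawing breaks outright. C3-C2 rises to a double bond, while O4-C3 and C2-C10 each drop to a single bond and C5-C6 drops from a triple to a double bond. The varied group sits on C6, one end of the new bond O4-C6. The products are six-membered rings running O4, C3, C2, C10, C5, C6 and back to O4. In each, C10 bears O9 as the ring ketone and C3 bears the bromophenyl ring. C6 bears methyl in one product and methoxy in the other.

Every barrier below is an electronic energy in the gas phase; both members' barriers are counted from the separated molecules; at 1.0 kcal/mol or less a gap counts as too close to call; no structure is optimised anew for either level: the geometries are those of B3LYP-D3(BJ)/def2-SVP. At B3LYP-D3(BJ)/def2-SVP the barrier is 12.0 kcal/mol for the methyl member and 2.6 kcal/mol for the methoxy member, a gap of 9.4 kcal/mol with the methoxy member as the lower. At ωB97M-V/def2-TZVP, the methyl member has a barrier of 19.6 kcal/mol and the methoxy member one of 9.4 kcal/mol, a gap of 10.2 kcal/mol with the methoxy member as the lower. The change from B3LYP-D3(BJ)/def2-SVP to ωB97M-V/def2-TZVP moves the methyl member's barrier by +7.6 kcal/mol and the methoxy member's by +6.8 kcal/mol; with its sign, as the methoxy member's barrier less the methyl member's, the gap reads -9.4 kcal/mol and then -10.2 kcal/mol: a move of 0.8 kcal/mol. Taking the counted pairs of the class together, 299 pairs of 216 reactions, by size, the median move is 7.6 kcal/mol for a barrier and 0.5 kcal/mol for a gap, and eight gaps of ten move by 0.9 kcal/mol or less; the order that is called at B3LYP-D3(BJ)/def2-SVP, in 196 pairs, stands at ωB97M-V/def2-TZVP in 168, is turned round in none and is too close to call in 28; this pair is one of those counted. Where a further pair of the class comes in, the gap at B3LYP-D3(BJ)/def2-SVP carries over to ωB97M-V/def2-TZVP as it is, within 0.9 kcal/mol in eight cases of ten; a single barrier is another matter: its median move, 7.6 kcal/mol, is at least twice the gap's, 0.5 kcal/mol; how true either level is lies outside these numbers. Worked on this pair: a move of 0.8 kcal/mol, within the allowance of 0.9 kcal/mol; the pair's order holds: the methoxy member has the lower barrier at B3LYP-D3(BJ)/def2-SVP and at ωB97M-V/def2-TZVP.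

How often such an estimate holds was counted on some computed cases of the class; for further cases it may hold less often.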